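Bonds to make and break in `COC(=O)[C@H]1[C@@H](C(F)(F)F)[C@H:3]2[CH:8]=[CH:7][C@@H:4]1[C:5](=O)[O:9]2>>O=[C:5]=[O:9].COC(=O)[C@H]1[C@@H](C(F)(F)F)[CH:3]=[CH:8][CH:7]=[CH:4]1`: nothing new to make between atoms that start apart, and C4-C5 and C3-O9 to break, as the step's two cuts. The step drawn here, read from left to right, is a retro-Diels-Alder loss of carbon dioxide from the bicyclic adduct of a 2-pyrone and an alkene.

Start with the reactant, `COC(=O)[C@H]1[C@@H](C(F)(F)F)[C@H:3]2[CH:8]=[CH:7][C@@H:4]1[C:5](=O)[O:9]2`. It's a bicycle with C3 and C4 as bridgeheads, and three two-atom bridges run between them. One bridge is the alkene pair C8 and C7, each carbon with one hydrogen. One is the lactone link, C5 and O9. The third is a pair of unlabelled carbons bonded to each other, each with one hydrogen. Any two bridges plus the bridgeheads make a six-membered ring, and there are three such rings.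

Now the reacting atoms, for my own reference. C3 carries one hydrogen, O9, C8 and the unlabelled carbon bearing the trifluoromethyl group. C4 carries one hydrogen, C5, C7 and the unlabelled carbon bearing the methyl ester group. C5 is the carbonyl carbon of the lactone, bonded to its own carbonyl oxygen, to O9 and to C4. O9 is the ring oxygen between C5 and C3.

Two molecules come out. C5 departs with O9 and the carbonyl oxygen as `O=[C:5]=[O:9]`, and O9-C5 rises to a double bond. The remaining piece of carbon skeleton is `COC(=O)[C@@H]1[CH:4]=[CH:7][CH:8]=[CH:3][C@@H]1C(F)(F)F`, a six-membered carbocycle: C4-C7 and C8-C3 rise to double bonds, C7-C8 drops to a single bond, and C3 and C4 each now bear one hydrogen and two ring carbons.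

One level throughout, B3LYP-D3(BJ)/def2-SVP, geometries and harmonic frequencies included; 298.15 K, an ideal gas at 1 atm; in this class one molecule passes through the saddle point; each barrier is taken from the reactant at its lowest located minimum. A free energy of activation holds more than the electronic barrier: the changes in zero-point energy and thermal enthalpy, and the entropy change times minus the temperature. The electronic barrier of this step, 32.9 kcal/mol, becomes 30.1 kcal/mol in free energy: the correction amounts to -2.8 kcal/mol. A lone molecule gives up neither its translation nor much of its rotation on the way up, so the entropy term stays small: -0.7 kcal/mol. In the 244 steps counted for this class the median correction is -3.0 kcal/mol, four in five from -3.5 kcal/mol to -2.6 kcal/mol; this step's correction lies inside that range. With 3.0 kcal/mol taken off, the electronic barrier met the barrier in free energy within 0.5 kcal/mol in at least four of five counted steps; the same serves for a further step of the class. Tried on this step: 32.9 kcal/mol with 3.0 kcal/mol taken off comes to 29.9 kcal/mol; the calculation gives 30.1 kcal/mol: 0.2 kcal/mol off, inside the margin.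

How often such an estimate holds was counted on some computed cases of the class; for further cases it may hold less often.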